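What has to be known about this molecule, and what can the drawing alone tell us? Start at the reactant end of the path, with the open chain as drawn, and read the reaction from left to right: `COC[C:8](/[CH:9]=[CH:1]\[CH:2]=[CH2:3])=[C:7]=O>>COC[C:8]1=[CH:9][CH:1]=[CH:2][CH2:3][C:7]1=O`. As drawn, from left to right, this step is a six-electron ring closure of a dienylketene to a cyclohexa-2,4-dienone.

Take the left side atom by atom. C7 carries the oxygen by a double bond and is joined by a second double bond to C8. C8 bears the methoxymethyl group and a single bond to C9. C9 is joined to C1 by a double bond, C1 to C2 by a single bond and C2 to C3 by a double bond. C3 is a methylene end. C9, C1 and C2 each carry one hydrogen, and C3 carries two.

Now the right side. The product as drawn holds a six-membered ring. Its ring atoms are C7, C8, C9, C1, C2 and C3, and the oxygen stays on C7 as a carbonyl group. Both sides hold the same atoms, so nothing enters or leaves in this step.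

So what must change? C7-C3 forms, and it is the only new bond; none breaks. C8-C9 rises to a double bond, and so does C1-C2. C7-C8 drops to a single bond, as do C9-C1 and C2-C3. That makes six bonds to keep an eye on: one made, two gaining order, three losing it.

The drawing leaves three things open. How high is the barrier? Where on the path does the transition state lie? In how many stages do these six bonds change?

Any number needs its terms stated. What follows is electronic energy at B3LYP-D3(BJ)/def2-SVP in the gas phase wherever nothing else is named, with each barrier counted from the minimum at the reactant end of the path. As for the bonds, by bond order is meant the Wiberg bond order in the IAO basis, by charge the IAO charge.

Now the path itself. The place to watch is the gap between C7 and C3, the two atoms that have to meet. Where is the top of the climb? The transition state lies at 39% of the stretch of the path in which the bonds change. What stands between those two atoms there? 39% into the stretch of the path in which the bonds change, the electronic energy at B3LYP-D3(BJ)/def2-SVP in the gas phase stands at 6.0 kcal/mol above the minimum at the reactant end of the path; C7-C3 is 2.23 Å long (bond order 0.27).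

What does the climb cost? The path's own figure comes out as a barrier of 6.0 kcal/mol in electronic energy above the minimum at the reactant end of the path at B3LYP-D3(BJ)/def2-SVP in the gas phase. Beside it stands a barrier of 9.1 kcal/mol in electronic energy above the minimum at the reactant end of the path at ωB97M-V/def2-TZVP//B3LYP-D3(BJ)/def2-SVP in the gas phase. Is the transition state early, central or late? Judged by how far the bond changes have come, the transition state is early.

Beyond the saddle point, what has become of the gap between C7 and C3? 51% into the stretch of the path in which the bonds change, the electronic energy at B3LYP-D3(BJ)/def2-SVP in the gas phase stands at 4.5 kcal/mol above the minimum at the reactant end of the path; C7-C3 is 2.10 Å long (bond order 0.44). The new bond's own progress needs a marker on the path as well. C7-C3 reaches half of its change at 55% of the stretch of the path in which the bonds change. Do the changes fall apart into separate stages anywhere along the way? Along the path the bonds change in one stage.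

One more look at the same two atoms remains, at the last point of the stretch to be told. 97% into the stretch of the path in which the bonds change, the electronic energy at B3LYP-D3(BJ)/def2-SVP in the gas phase stands at 22.0 kcal/mol below the minimum at the reactant end of the path; C7-C3 is 1.63 Å long (bond order 0.92). The point at 97% of that stretch is not the path's end: its energy stands 9.8 kcal/mol above the minimum at the product end of the path. For the step as a whole the calculation finds a -31.8 kcal/mol reaction energy in electronic energy between the minima at the two ends of the path at B3LYP-D3(BJ)/def2-SVP in the gas phase.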